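The forecaster had the drawn structures, the bonds that change, the level and the medium, and it saw no number of the calculation. It had no energy, no length and no bond order to work from. The reactant `C[C@@H:2]1[N:7]=[N:1][CH2:3][CH:8]=[C:9]1Cl` is a six-membered ring. Its ring runs through C2, N7, N1, C3, C8 and C9. C2 carries a methyl group and is joined to C9, which bears the chlorine. C3 is a methylene attached to C8. N1 and N7 are doubly bonded, and so are C8 and C9. The bonds C2-N7 and C3-N1 break. As drawn, C2-C9 and C8-C3 gain double-bond character, C9-C8 drops to a single bond, and N1-N7 ends as the triple bond of the departing dinitrogen.

As drawn, from left to right, this step is a retro-Diels-Alder loss of dinitrogen from a 3,6-dihydropyridazine to a diene.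

The forecaster pictured both carbon-nitrogen single bonds loosening at once. It reasoned that the departing fragment would gain a triple bond and the remaining carbons full conjugation, so that the step should be strongly downhill. From that driving force the forecaster inferred an early transition state. The forecaster expected both breaking bonds to stop short of full cleavage at that point.

The forecaster judged the two bonds to be unequal. Partial radical or cationic character at C2 should draw help from the methyl group and from the chlorine-bearing double bond. The forecaster mistook C3 for a plain methylene with no such help, though C3 is allylic to the same double bond and lacks only the methyl group. The forecaster therefore expected C2-N7 to be the longer bond at the transition state, and C3-N1 would be the shorter one. For the barrier, the forecaster reasoned that the breaking bonds would be weak and the nitrogen product very stable, so that the loss of nitrogen should be facile. The methyl and chloro substituents should add mild further assistance.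

The calculation has C2-N7 at 1.53 Å at the reactant end of the path and C2-N7 at 1.86 Å at the transition state. The forecast of 2.25 Å for C2-N7 was 0.39 Å too long. The methylene side shows C3-N1 at 1.50 Å at the reactant end of the path and C3-N1 at 1.79 Å at the transition state. The forecast of 2.08 Å for C3-N1 was 0.29 Å too long. Set side by side, C2-N7 at the transition state, 1.86 Å, is longer than C3-N1, 1.79 Å.

The electronic picture of the same structure needs a convention. The charges are IAO charges and the bond orders are of Wiberg's kind, in the IAO basis, at B3LYP-D3(BJ)/def2-SVP. The two bonds to the nitrogens appear as C2-N7 with a bond order of 0.56 at the transition state and C3-N1 with a bond order of 0.61. Along the four carbons the structure carries C2-C9 with a bond order of 1.25, C8-C3 with a bond order of 1.27 and C9-C8 with a bond order of 1.54. Between the nitrogens stands N1-N7 with a bond order of 2.34. C2-N7 has covered 39% of the way to its product bond order, and C3-N1 has covered 36% of the way to its product bond order. The two breaking bonds have made 37% of their change in bond order on average. On the look of the transition state, the blind forecast that the transition state would be early holds: this is an early transition state.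

The course of the path comes next. Along the path the bonds change in one stage, and along the path C2-N7 and C3-N1 change together. The motion across the saddle point has a single imaginary frequency of 515i cm-1. C2-N7 makes up 45% of the stretching of the two breaking bonds in the imaginary mode, and C3-N1 makes up 55% of the stretching of the two breaking bonds in the imaginary mode.

That leaves the energies. The level is ωB97M-V/def2-TZVP//B3LYP-D3(BJ)/def2-SVP in the gas phase and the energies are given in free energy (low modes after Grimme, 1 M), unless something else is named; a barrier is counted from the minimum at the reactant end of the path. The overall step comes with a reaction energy of -44.5 kcal/mol in free energy (low modes after Grimme, 1 M) between the minima at the two ends of the path at ωB97M-V/def2-TZVP//B3LYP-D3(BJ)/def2-SVP in the gas phase. Between the reactant and the saddle point lies a barrier in free energy (low modes after Grimme, 1 M) above the minimum at the reactant end of the path at ωB97M-V/def2-TZVP//B3LYP-D3(BJ)/def2-SVP in the gas phase that comes to 9.3 kcal/mol. The blind forecast of 25.0 kcal/mol for the barrier in free energy (low modes after Grimme, 1 M) above the minimum at the reactant end of the path at ωB97M-V/def2-TZVP//B3LYP-D3(BJ)/def2-SVP in the gas phase was 15.7 kcal/mol too high.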